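The reactant `c1cncc([C:1]([CH2:2][O:9][CH:6]=[CH2:4])=[CH2:5])c1` can be read from its middle outward. C1 bears a pyridine ring, attached through a ring carbon, and is double-bonded to the methylene C5. Its other neighbour is the methylene C2, which is joined to the oxygen O9. On the other side of O9 stands a vinyl group, C6 and then the terminal C4. In the product `c1cncc([C:1](=[CH2:2])[CH2:5][CH2:4][CH:6]=[O:9])c1` the pyridine ring is still on C1, and C6 has become the carbon of an aldehyde.

Which bonds must change to get from one to the other? C4-C5 forms and O9-C2 breaks. C6-O9 rises to a double bond and so does C2-C1. C4-C6 drops to a single bond, and C1-C5 drops to a single bond as well. The reacting atoms close a ring of six atoms at the transition state, and the shape treated here is the boat.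

What would one expect from the structures alone? The forecaster reasoned that a boat should cost more than the chair arrangement of the same shift, so its estimate of the barrier was set above what it assumed for a chair. The forecaster thought the pyridine ring on C1 would change the picture only slightly. It reasoned that the carbon-oxygen bond was the weaker link, so its breaking should run ahead of the making of the carbon-carbon bond. The forecaster judged that both bond changes would be in progress at the saddle point, so the transition state should be central. The forecaster pictured one saddle with no intermediate, so the path should run in one stage.

Two conventions are needed for what comes next: bond orders are Wiberg bond orders in the IAO basis and charges are IAO charges, and energies are given in electronic energy at B3LYP-D3(BJ)/def2-SVP in the gas phase, unless something else is named, and a barrier is counted from the minimum at the reactant end of the path.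

Where do the two sigma bonds stand on the way up? Looking at the gap between the two methylene ends and at the link from oxygen to C2, at 23% of the stretch of the path in which the bonds change the electronic energy at B3LYP-D3(BJ)/def2-SVP in the gas phase is 24.3 kcal/mol above the minimum at the reactant end of the path, with C4-C5 at 2.54 Å (bond order 0.12), O9-C2 at 1.71 Å (0.69).

How high is the top? The climb comes out as a barrier of 29.4 kcal/mol in electronic energy above the minimum at the reactant end of the path at B3LYP-D3(BJ)/def2-SVP in the gas phase. On the same geometries the second level yields a barrier of 34.9 kcal/mol in electronic energy above the minimum at the reactant end of the path at ωB97M-V/def2-TZVP//B3LYP-D3(BJ)/def2-SVP in the gas phase. As to the height, the blind forecast of 34.0 kcal/mol for the barrier in electronic energy above the minimum at the reactant end of the path at B3LYP-D3(BJ)/def2-SVP in the gas phase lies 4.6 kcal/mol over the calculated value.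

Where on the path does that top lie? In the calculation, the transition state lies at 42% of the stretch of the path in which the bonds change. The blind forecast that the transition state would be central holds: judged by how far the bond changes have come, the transition state is central.

What do the same two bonds look like just past the top? There, at 49% of the stretch of the path in which the bonds change the electronic energy at B3LYP-D3(BJ)/def2-SVP in the gas phase is 28.8 kcal/mol above the minimum at the reactant end of the path, with C4-C5 at 2.30 Å (bond order 0.41), O9-C2 at 2.01 Å (0.33).

Do the two bonds change one after the other? Each has its own midpoint: O9-C2 reaches half of its change at 38% of the stretch of the path in which the bonds change, and C4-C5 reaches half of its change at 55% of that stretch. Turning to the sequence: the blind forecast that O9-C2 would change before C4-C5 along the path has the numbers leaning in its favour: they put O9-C2 ahead, though not by enough on every measure for a firm call.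

Is there any resting place between the two ends? On the form of the path, the forecast that the path would run in one stage holds: the path has a single stage.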